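What sits on the reacting atoms? In `COC(=O)[C:3](C#N)=[N+:5]=[N-:4]` the carbon C3 carries a cyano group and a methyl ester group and has no hydrogen. C3 is joined by a double bond to N5, and N5 by a double bond to the terminal N4; N5 bears a formal positive charge and N4 a formal negative charge. In `COC[C:8]#[CH:2]` the reacting carbons are the two ends of a carbon-carbon triple bond. C8 carries a methoxymethyl group, whose methylene carbon stands next to C8 and is linked to the ether oxygen. C2 carries one hydrogen.

What happens to these molecules as drawn? The whole step reads `COC(=O)[C:3](C#N)=[N+:5]=[N-:4].COC[C:8]#[CH:2]>>COC[C:8]1=[CH:2][N:4]=[N:5][C@:3]1(C#N)C(=O)OC`. The step drawn here, read from left to right, is a 1,3-dipolar cycloaddition of a diazo compound to an alkyne.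

Which new bonds appear, and between which atoms? Two bonds form. C3-C8 forms between the diazo carbon and the alkyne carbon that bears the methoxymethyl group. N4-C2 forms between the terminal nitrogen and the alkyne carbon that bears the hydrogen. This pairing places the carbon with the cyano and ester groups directly beside the carbon with the methoxymethyl group.

Which existing bonds change among the reacting atoms? Nothing is drawn as breaking. C3-N5 drops to a single bond, and C8-C2 drops to a double bond. N5-N4 is drawn as a double bond on both sides of the arrow. The two formal charges of the diazo group are absent from the drawn product.

Where do the groups stand in the product `COC[C:8]1=[CH:2][N:4]=[N:5][C@:3]1(C#N)C(=O)OC`? The ring runs through C3, C8, C2, N4 and N5 and back to C3. C3 now has four neighbours, namely N5, C8, the cyano carbon and the ester carbonyl carbon, and it is drawn as a stereocentre. C8 still carries the methoxymethyl group, and C2 still carries its hydrogen and is now bonded to N4.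

What shape do the reacting atoms take on the way there? At the saddle point they form a ring of five atoms, and the ester carbonyl group is s-trans to the reacting C3-N5 double bond.

Counted from the complex of the two partners, the energies are electronic, at B3LYP-D3(BJ)/def2-SVP in the gas phase; how far a bond has come is measured by the share made of its change in Wiberg bond order from end to end of the path. The step has a barrier of 21.7 kcal/mol and a reaction energy of -34.1 kcal/mol. At the saddle point C3-C8 measures 2.31 Å (bond order 0.26) and N4-C2 measures 2.09 Å (bond order 0.36).

On the mean the two forming bonds have come 30% of their way at the saddle point; the 233 steps of its class computed alike show a median of 27%, eight of ten between 23% and 30%: this step lies at the upper edge of that span, within a point of its end. These steps split at their median reaction energy, -44.0 kcal/mol: the more downhill half has its saddle points at a median of 25%, the other half at 28%: in this class the bonds have come less far at the saddle points of the more downhill steps; this step is of the less downhill half. Three classes computed alike, in the order of their median reaction energies, each with that median and with the median of how far the bonds have come at its saddle points: this step's class, 233 steps: -44.0 kcal/mol, 27%; a hetero-Diels-Alder reaction of a heterodiene with an alkene, 165 steps: -29.0 kcal/mol, 35%; an azide-tetrazole ring closure, 382 steps: +0.9 kcal/mol, 36%. On a next step of this step's class allow for 4 points to either side of the class's median: eight of ten or more of its steps lie within that; less far the more downhill that next step is. At the more reliable ωB97M-V/def2-TZVP the median reaction energy for the azide-tetrazole ring closure would be about -5 kcal/mol in place of +0.9 kcal/mol, so over half of the steps counted for it are downhill, not uphill.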